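The forecaster could see the two reactants, the products and the bonds that change, and could see none of the calculation's numbers. I read the drawing the same way. Drawn out, the reaction is `c1(ccc(cc1)OCc1cc(ccc1)-c1ccccc1)C#C[C:1]([O-:5])=O.[Br:2][CH2:4]C=C>>c1cccc(-c2cc(COc3ccc(cc3)C#C[C:1]([O:5][CH2:4]C=C)=O)ccc2)c1.[Br-:2]`. In kind, the step is an SN2 attack on an alkyl halide by a carboxylate.

In the substrate the negative charge belongs to the carboxylate group, and O5 is bonded to C1. The alkyne on C1 ties it to a para-substituted benzene ring. The other side of that ring carries an ether whose benzyl group bears a further phenyl ring. In the allyl bromide, C4 is a methylene carbon that carries Br2 and stands next to a vinyl group. O5-C4 forms and C4-Br2 breaks. In the product O5 is bonded to both C1 and C4, which makes an allyl ester, and the negative charge belongs to bromide.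

The forecaster pictured O5 attacking C4 from the back as bromide leaves. The forecaster reasoned that the vinyl group next to C4 should help and make the barrier somewhat lower than for a saturated primary bromide. The forecaster judged that charge shared over two oxygens would make the carboxylate a modest nucleophile. The alkynyl group on C1 should weaken it further and keep the barrier from being very small. The forecaster reasoned that a strong carbon-oxygen bond replacing a weak carbon-bromine bond would make the step clearly exothermic. It expected a transition state somewhat early to roughly central. It expected C4-Br2 to be clearly stretched and O5-C4 to remain well beyond its final length.

Now for the numbers. The neural network potential OrbMol v2 supplied the energies and geometries. The measure is gas-phase electronic energy, from the complex of the two partners, save where noted.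

How high is the barrier? The computation shows a barrier of 13.4 kcal/mol. The blind guess of 13.0 kcal/mol for the barrier turned out 0.4 kcal/mol too low. The path began from a single initial conformer.

Next comes the geometry around C4, where the optimised structure shows O5-C4-Br2 at 167° at the saddle point. The charges and the Wiberg bond orders are those of GFN2-xTB. The three bonds that matter here carry an O5-C4 bond order of 0.28 in the transition state, a C4-Br2 bond order of 0.50 and a C1-O5 bond order of 1.38. As for the two partners, the substrate has given up charge at the saddle point, and the allyl bromide has taken up charge at the transition state.

For the bond that breaks, the computed structures give C4-Br2 at 1.98 Å in the path's first minimum and a C4-Br2 distance of 2.45 Å at the saddle. The guess of 2.35 Å for C4-Br2 was 0.10 Å too short. For the bond that forms, the calculation sets an O5-C4 distance of 1.45 Å at the product end of the path beside O5-C4 of length 2.10 Å at the saddle. The guess of 2.05 Å for O5-C4 proved 0.05 Å too short. The potential mimics ωB97M-V/def2-TZVPD.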